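`[H]/N=[C:5](/C)[C:7](=C)[C:3](N)=[O:1]`

What sits at the atoms that react? C3 is the carbon of a primary amide: it carries an amino group and a double bond to O1. C5 is the carbon of an imine: it carries a methyl group and a double bond to a nitrogen that bears one hydrogen. Between them stands C7, singly bonded to C3 and to C5 and doubly bonded to a terminal methylene carbon. The reaction as drawn is `[H]/N=[C:5](/C)[C:7](=C)[C:3](N)=[O:1]>>[H]/N=[C:5](/C)[O:1][C:3](N)=[C:7]=C`.

Its class: steps of two public data sets, computed anew, in which bonds between the same elements form, break and change their order in the same pattern.

What kind of step is this? One molecule stands on each side of the arrow, with the same atoms, so it is a rearrangement: nothing enters and nothing leaves. Neither side holds a ring. In the reactant, O1 and C5 are three bonds apart, through C3 and C7.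

Which bonds change? C5-O1 forms and C7-C5 breaks, so the imine carbon passes from C7 to O1. C3-O1 drops to a single bond, and C3-C7 rises to a double bond. The transition state holds a ring of four atoms: C5, O1, C3 and C7.

What stays as drawn? The methyl group and the double bond to nitrogen remain on C5, the amino group remains on C3, and the methylene carbon keeps its double bond to C7.

What is new in the product? O1 is now an oxygen bridge, singly bonded to C3 and to C5, and the amide carbonyl is gone. C7 bears two double bonds and no single bond, which makes it the centre of an allene unit.

Both barriers are electronic energies in the gas phase, counted from the minimum at the reactant end of the path, on geometries from B3LYP-D3(BJ)/def2-SVP. -0.7 kcal/mol: by so much this step's barrier moves from M06-2X/def2-TZVP, 75.8 kcal/mol, to ωB97M-V/def2-TZVP, 75.1 kcal/mol. That move has a median of -0.4 kcal/mol in its class (241 steps computed alike) and runs from -1.3 kcal/mol to +0.7 kcal/mol in eight of ten: this step lies inside that span. The class's median move, -0.4 kcal/mol, is small: what counts on a next step of this class computed alike is the allowance: the barrier at M06-2X/def2-TZVP with the median added came within 1.1 kcal/mol of the barrier at ωB97M-V/def2-TZVP in eight of ten or more of these steps. For this step too the sum came within the allowance: 75.4 kcal/mol, 0.3 kcal/mol from its barrier at ωB97M-V/def2-TZVP; without the median added the miss is 0.7 kcal/mol; this step is itself among the 241 steps counted.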